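First look, with nothing but the structures in front of me: `Cl[C:5]#[N+:4][N-:7]c1ccccc1.CC(C)[C:2]#[CH:8]>>CC(C)[c:2]1[c:5](Cl)[n:4][n:7](-c2ccccc2)[cH:8]1`.

The forecaster pictured a linear dipole that bends as it adds across a triple bond. The step drawn here, read from left to right, is a 1,3-dipolar cycloaddition of a nitrile imine to an alkyne. Partner A is `Cl[C:5]#[N+:4][N-:7]c1ccccc1`, which bears N4, C5 and N7, and partner B is `[CH:8]#[C:2]C(C)C`, which bears C2 and C8.

I read the drawing before anything else. C5 carries chlorine and N7 carries the phenyl group. C2 carries the isopropyl group and C8 carries only hydrogen. Two bonds form: C5-C2 and N7-C8. The product is a five-membered ring. N4 and N7 sit next to each other in that ring. The chlorine stays on C5 and the phenyl group stays on N7. That is all the drawing gives me, so I go on to the forecast.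

The forecaster reasoned that the cost would come from bending the dipole and rehybridising the alkyne carbons. It argued that this pairing of substituted carbons would add to the barrier. The forecaster reasoned that N7 could approach C8 freely. It thought that N7-C8 should be the shorter forming bond at the saddle point. C5-C2 should stay noticeably longer, the forecaster reasoned, with the isopropyl group meeting the chlorine-bearing carbon. The forecaster concluded that both forming bonds would still be long. It expected the transition state to look like the reactants and called it early.

Now the calculation, and I take the height of the climb to begin with. Unless something else is named, an energy here is an electronic energy at ωB97X-D/def2-TZVP on geometries from B3LYP-D3(BJ)/def2-SVP in the gas phase and a barrier is counted from the complex of the two partners. With the saddle point and the minima on both sides kept as optimised at B3LYP-D3(BJ)/def2-SVP, the barrier in electronic energy above the complex of the two partners in the gas phase comes to 6.4 kcal/mol at B3LYP-D3(BJ)/def2-SVP, 7.9 kcal/mol at B3LYP-D3(BJ)/def2-TZVP, 9.3 kcal/mol at M06-2X/6-311+G(d,p), 10.1 kcal/mol at ωB97X-D/6-311+G(d,p) and 11.2 kcal/mol at ωB97X-D/def2-TZVP. The blind forecast of 15.0 kcal/mol for the barrier in electronic energy above the complex of the two partners at ωB97X-D/def2-TZVP//B3LYP-D3(BJ)/def2-SVP in the gas phase turned out 3.8 kcal/mol too high.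

Next, the whole step. From one end of the path to the other I find a reaction energy that comes to -110.7 kcal/mol between the minima at the two ends of the path, in electronic energy at ωB97X-D/def2-TZVP//B3LYP-D3(BJ)/def2-SVP in the gas phase.

What goes into the saddle point? I pull the two partners apart and look at each. The calculation needs 7.5 kcal/mol of electronic energy to distort partner A into its transition-state shape at B3LYP-D3(BJ)/def2-SVP in the gas phase. Partner B takes 3.9 kcal/mol of electronic energy to distort partner B into its transition-state shape at B3LYP-D3(BJ)/def2-SVP in the gas phase. Set against these stands an electronic interaction energy of -10.4 kcal/mol between the two distorted partners at the transition state at B3LYP-D3(BJ)/def2-SVP in the gas phase.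

Now the frontier orbitals. Partner A has the HOMO of partner A at -6.1 eV at B3LYP-D3(BJ)/def2-SVP and the LUMO of partner A at -2.4 eV at B3LYP-D3(BJ)/def2-SVP. Partner B has the HOMO of partner B at -7.3 eV at B3LYP-D3(BJ)/def2-SVP and the LUMO of partner B at 1.0 eV at B3LYP-D3(BJ)/def2-SVP. The gap from the HOMO of partner B to the LUMO of partner A at B3LYP-D3(BJ)/def2-SVP, 4.9 eV, is smaller than the gap from the HOMO of partner A to the LUMO of partner B at B3LYP-D3(BJ)/def2-SVP, 7.1 eV.

Does charge pass between the partners? The bond orders are of Wiberg's kind, in the IAO basis and the charges are IAO charges, at B3LYP-D3(BJ)/def2-SVP. At the saddle point I see a net charge of -0.02 e on partner A at the transition state and a net charge of 0.02 e on partner B at the transition state. I check two atoms at the reacting ends. C5 carries -0.14 e on C5 at the reactant end of the path and -0.07 e on C5 at the transition state. C8 carries -0.25 e on C8 at the reactant end of the path and -0.22 e on C8 at the transition state.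

Now the forming bonds, one at a time. The optimised structure has C5-C2 measuring 2.37 Å. The forecast of 2.45 Å for C5-C2 turned out 0.08 Å too long, which counts as a hit. On the nitrogen side, the same structure has N7-C8 measuring 2.52 Å. The forecast of 2.20 Å for N7-C8 turned out 0.32 Å too short. The guess that N7-C8 would be shorter than C5-C2 at the saddle point did not hold. For comparison, the ring closes with C5-C2 measuring 1.43 Å at the product end of the path and N7-C8 measuring 1.37 Å.

How far have the bonds come? At the saddle point I read a C5-C2 bond order of 0.19 at the transition state and an N7-C8 bond order of 0.15. In the old framework of the two partners I read an N4-N7 bond order of 1.43, a C5-N4 bond order of 1.99 and a C2-C8 bond order of 2.67. The path has a single stage, with a synchronicity of 0.90 at the transition state. C5-C2 has made 15% of its change in bond order at the transition state. N7-C8 has made 12% of its change in bond order. On average the two forming bonds stand at 14% of their change in bond order. The blind forecast that the transition state would be early holds: the transition state is early.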